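The groups on and beside the reacting atoms can be read off the reaction as drawn: `O=c1o[cH:4][cH:9][c:8](-c2ccccc2)[cH:6]1.CO[C:7]#[CH:3]>>CO[C:7]1=[CH:3][C@@H:4]2OC(=O)[C@H:6]1[C:8](c1ccccc1)=[CH:9]2`. As drawn, from left to right, this step is a Diels-Alder reaction of a 2-pyrone with an alkyne. In the pyrone `O=c1o[cH:4][cH:9][c:8](-c2ccccc2)[cH:6]1`, the six-membered ring holds an oxygen and a carbonyl carbon bonded to each other, a cyclic ester group. C4 is the ring carbon bonded to that oxygen and carries a hydrogen. C6 is the ring carbon bonded to the carbonyl carbon and also carries a hydrogen. Between these two lie C9, with a hydrogen, and C8, with the phenyl group. Drawn with localised double bonds, the ring has them at C4-C9 and C6-C8, with a single bond at C8-C9. The alkyne `CO[C:7]#[CH:3]` is methoxyacetylene: C7 carries the methoxy group through its oxygen, and C3 is the terminal carbon with a hydrogen. Two bonds form: C6-C7 joins the ring carbon beside the carbonyl group to the methoxy-bearing alkyne carbon, and C4-C3 joins the ring carbon beside the ring oxygen to the terminal alkyne carbon. C4-C9 and C6-C8 each drop to a single bond, C8-C9 rises to a double bond, and C7-C3 drops from a triple to a double bond. The product is bicyclic: a new six-membered carbon ring runs through C4, C3, C7, C6, C8 and C9, and the ester group bridges C4 and C6. C4 and C6 each now bear a hydrogen and three ring bonds, while the methoxy group stays on C7 and the phenyl group on C8. On geometries from B3LYP-D3(BJ)/def2-SVP throughout: electronic energies in the gas phase, with barriers from the separated molecules. +4.2 kcal/mol: by so much this step's barrier moves from B3LYP-D3(BJ)/def2-SVP, 17.4 kcal/mol, to ωB97M-V/def2-TZVP, 21.6 kcal/mol. Among the 77 steps of its class computed alike the median move is +4.7 kcal/mol; between +4.0 kcal/mol and +8.1 kcal/mol lie eight of ten: this step lies inside that span. A next step of this class computed alike: its barrier at B3LYP-D3(BJ)/def2-SVP plus the class's median, give or take 3.4 kcal/mol, is what to expect at ωB97M-V/def2-TZVP: it held in eight of ten or more of these steps. For this step too the sum came within the allowance: 22.1 kcal/mol, 0.5 kcal/mol from its barrier at ωB97M-V/def2-TZVP; without the median added the miss is 4.2 kcal/mol; this step is itself among the 77 steps counted.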